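I look at `C[C@@H:9]1[N:8]=[N:6][CH2:3][CH:4]=[C:7]1C[Si](C)(C)C` first. C9 carries a methyl group and one hydrogen, and it is bonded to N8. C3 is a methylene bonded to N6. C7 carries the trimethylsilylmethyl group. C4 carries one hydrogen. The ring as drawn has six atoms. It holds a double bond between C7 and C4 and another between N6 and N8. The second reactant, `C[C@H:9]1[N:8]=[N:6][CH2:3][CH:4]=[C:7]1C[Si](C)(C)C`, has the same atoms and the same connections. It differs at C9 alone, in configuration.

Now I ask what must happen. C9-N8 breaks. C3-N6 breaks. N6 and N8 leave as dinitrogen. N6-N8 rises to a triple bond. C9-C7 rises to a double bond. C4-C3 rises to a double bond. C7-C4 drops to a single bond. Both paths change the same bonds, and I commit to that. The fork lies in the geometry of the new alkene. From the first reactant, the E-alkene path ends in `C=C/C(=C\C)C[Si](C)(C)C`. From the second, the Z-alkene path ends in `C=C/C(=C/C)C[Si](C)(C)C`. The two reactants are mirror images, and either enantiomer can take either path.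

The forecaster pictured the methyl group on C9 in one of two positions as dinitrogen departs. On the E-alkene path it should leave through the inside position, which the forecaster mistakenly took to point toward C4 and its hydrogen; that position faces the C3 methylene, and the hydrogen on C4 points away. On the Z-alkene path it should leave through the outside position, against the trimethylsilylmethyl group on C7. The forecaster argued that this group could not easily swing away as C9 flattened. The forecaster judged that the supposed contact with the one hydrogen on C4 would be the milder of the two. The forecaster reasoned that the E-alkene product would be the more stable one and that this would already tell at the transition state. The forecaster expected that the E-alkene path would have the lower barrier. The forecaster also guessed how large the gap would be.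

Now the energies: what follows is electronic energy at ωB97M-V/def2-TZVP on geometries from B3LYP-D3(BJ)/def2-SVP in the gas phase wherever nothing else is named, with each barrier counted from the reactant at its lowest located minimum. The blind forecast that the E-alkene path would have the lower barrier does not hold: the barrier in electronic energy above the reactant at its lowest located minimum at ωB97M-V/def2-TZVP//B3LYP-D3(BJ)/def2-SVP in the gas phase on the Z-alkene path, 12.2 kcal/mol, is lower than that on the E-alkene path, 17.2 kcal/mol. As for the margin, the blind forecast of 2.5 kcal/mol for the gap by which the E-alkene path would lie below the other, both barriers taken in electronic energy above the reactant at its lowest located minimum at ωB97M-V/def2-TZVP//B3LYP-D3(BJ)/def2-SVP in the gas phase, came out 7.5 kcal/mol too large.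

I write the result down plainly. In the calculation, the barrier in electronic energy above the reactant at its lowest located minimum at ωB97M-V/def2-TZVP//B3LYP-D3(BJ)/def2-SVP in the gas phase of the E-alkene path lies 5.0 kcal/mol above that of the Z-alkene path. The Z-alkene path is favoured over the E-alkene path, of the paths computed. Next I set the two paths side by side on the energies of the geometry method, where the barrier in electronic energy above the reactant at its lowest located minimum at B3LYP-D3(BJ)/def2-SVP in the gas phase on the E-alkene path, 13.0 kcal/mol, is higher than that on the Z-alkene path, 8.9 kcal/mol. For the two products, the reaction energy in electronic energy between the separate, relaxed molecules of the two sides at ωB97M-V/def2-TZVP//B3LYP-D3(BJ)/def2-SVP in the gas phase on the Z-alkene path, -35.7 kcal/mol, is lower than that on the E-alkene path, -33.8 kcal/mol. At this level, the guess that the E-alkene product would be the more stable one does not hold.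

Now the transition states. The bond orders are of Wiberg's kind, in the IAO basis, at B3LYP-D3(BJ)/def2-SVP. The two paths are about the same in the C9-N8 distance, the mean share of their change in bond order that the two breaking bonds have made and the synchronicity, all at the transition state. I take each path in turn. On the Z-alkene path I find lengths of 1.85 Å for C9-N8 and 1.80 Å for C3-N6 at the Z-alkene transition state. At the Z-alkene transition state, C9-N8 and C3-N6 are about equally far along. On the E-alkene path I find lengths of 1.86 Å for C9-N8 and 1.87 Å for C3-N6 at the E-alkene transition state. At the E-alkene transition state, C3-N6 and C9-N8 are about equally far along. Across the pair, C3-N6 at the E-alkene transition state, 1.87 Å, is longer than that bond at the Z-alkene transition state, 1.80 Å.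

How does the barrier go with the C3-N6 distance in this pair?

In this pair the lower barrier in electronic energy above the reactant at its lowest located minimum at ωB97M-V/def2-TZVP//B3LYP-D3(BJ)/def2-SVP in the gas phase goes with the shorter C3-N6 distance at the transition state.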